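Exam question: in the step `[N-:2]=[N+:1]=[O:6].CC(=O)[C:7]1=[CH:4]C(=O)C=CC1=O>>CC(=O)[C@@:7]12C(=O)C=CC(=O)[C@@H:4]1[O:6][N:1]=[N:2]2`, what happens to the bonds O6-C4, N2-C7, O6-N1 and C4-C7?

As drawn, from left to right, this step is a 1,3-dipolar cycloaddition of nitrous oxide to an alkene.

Answer: O6-C4 and N2-C7 are the new bonds, and no drawn bond breaks. The left side holds two molecules. Nitrous oxide is an open chain of three atoms, drawn with N1 in the middle, a formal positive charge on N1, a formal negative charge on N2, and O6 at the other end. Its partner is a quinone: a six-membered carbon ring with two ring carbonyl groups para to each other and an acetyl group on C7. C4 carries one hydrogen, and C4 and C7 each have a ring carbonyl carbon as a neighbour. O6-N1 drops to a single bond. C4-C7 drops to a single bond. The right side is one molecule with no formal charges, in which a five-membered ring of C7, N2, N1, O6 and C4 shares the C4-C7 edge with the six-membered carbon ring. In it, C7 bears the acetyl group, N2, C4 and a ring carbonyl carbon, while C4 bears O6, its hydrogen, C7 and the other ring carbonyl carbon. C4 and C7 are drawn as stereocentres.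

Reaction energies are differences between the separate, relaxed molecules of the two sides; only the level of the energy changes: the geometries are those of B3LYP-D3(BJ)/def2-SVP; the comparison is of electronic energies in the gas phase.

The reaction energy of this step is 3.8 kcal/mol at B3LYP-D3(BJ)/def2-SVP, -1.9 kcal/mol at ωB97M-V/def2-TZVP; that is a shift of -5.7 kcal/mol; so the reaction energy changes sign with the level.

For this class (152 counted steps), the same change of level shifts the reaction energy by -5.0 kcal/mol in the median, by -6.2 kcal/mol to -3.9 kcal/mol in eight of ten; this step is among those counted and lies inside that span.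

With a further step of this class in hand, its reaction energy at B3LYP-D3(BJ)/def2-SVP less 5.0 kcal/mol stands for the one at ωB97M-V/def2-TZVP, usually to within 1.2 kcal/mol, as far as that span reaches from the median; that margin is on the change of level alone.

Worked on this step, 3.8 kcal/mol less 5.0 kcal/mol makes -1.2 kcal/mol; the value computed at ωB97M-V/def2-TZVP is -1.9 kcal/mol, a gap of 0.7 kcal/mol, inside the margin.

How often such an estimate holds was counted on some computed cases of the class; for further cases it may hold less often.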